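`Cl[C:7]([CH:3]=[C:6]=[O:8])=[O:1].C=C[CH:9]=[O:10]>>C=C[C@@H:9]1[O:1][C:7](Cl)=[CH:3][C:6](=[O:8])[O:10]1`

`CC(C)O[C:7](=[O:1])[CH:3]=[C:6]=[O:8].C=C[CH:9]=[O:10]>>C=C[C@@H:9]1[O:1][C:7](OC(C)C)=[CH:3][C:6](=[O:8])[O:10]1`

One class holds both reactions shown: taken from left to right as drawn, either one is a [4+2] cycloaddition of an alpha-oxoketene with a carbonyl compound to a 1,3-dioxin-4-one.

The chloro member and the isopropoxy member share one partner and one reacting frame. The shared partner is the aldehyde in which C9 carries a vinyl group and a double bond to O10. The other molecule on the left-hand side of each member is an open chain: C6 bears O8 and is doubly bonded to C3, C3 carries one hydrogen, and C7 stands on C3 with a double bond to O1. The right-hand side of each member is one molecule with a six-membered ring. That ring runs from C9 through O1, C7, C3, C6 and O10 back to C9. The new bonds on the right-hand side are O1-C9 and C6-O10. Of the double bonds on the left-hand side, O1-C7 drops to a single bond, C3-C6 drops to a single bond, and C9-O10 drops to a single bond. C7-C3 rises to a double bond. The one changed group is a chlorine atom in the chloro member and an isopropoxy group, bonded through its oxygen, in the isopropoxy member. On each side it sits on C7, an atom whose bonds change.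

A difference of 1.0 kcal/mol or less is too close to call; above that, the lower reaction energy is the more negative or less positive one; one definition serves both members: right-hand side less left-hand side, taken between the separate, relaxed molecules of the two sides; only the level changes; the reaction energies stay electronic and in the gas phase; the four numbers rest on the structures optimised at B3LYP-D3(BJ)/def2-SVP.

At B3LYP-D3(BJ)/def2-SVP the reaction energy of the chloro member is -16.4 kcal/mol and that of the isopropoxy member -14.9 kcal/mol: the chloro member is lower in reaction energy by 1.5 kcal/mol.

The reaction energies at ωB97M-V/def2-TZVP are -18.3 kcal/mol (the chloro member) and -14.1 kcal/mol (the isopropoxy member); the two differ by 4.2 kcal/mol, with the chloro member the lower.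

The isopropoxy member's reaction energy less the chloro member's equals the energy of an exchange on paper, in which the isopropoxy member's reaction runs forwards and the chloro member's backwards.

Putting ωB97M-V/def2-TZVP in place of B3LYP-D3(BJ)/def2-SVP shifts the chloro member's reaction energy by -1.9 kcal/mol and the isopropoxy member's by +0.8 kcal/mol: the difference goes from +1.5 kcal/mol to +4.2 kcal/mol, a change of 2.7 kcal/mol.

In this class, where 824 pairs of 468 reactions are counted, a pair's difference changes by a median of 0.6 kcal/mol, against 1.3 kcal/mol for a reaction energy alone, both as sizes; in eight pairs out of ten the change is 1.4 kcal/mol or less; a lower member can be named at B3LYP-D3(BJ)/def2-SVP in 551 pairs: at ωB97M-V/def2-TZVP the same member is lower in 472, the other in 1, and the call is too close in 78; that count includes this pair.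

For a pair of the class that was not counted, carry the difference at B3LYP-D3(BJ)/def2-SVP over unchanged; eight times out of ten the difference at ωB97M-V/def2-TZVP lies within 1.4 kcal/mol of that; in 472 of the 551 ranked pairs the lower member stays the same; one reaction energy alone shifts by 1.3 kcal/mol in the median, at least double the 0.6 kcal/mol of a difference; the 1.4 kcal/mol reflects how the differences scatter, not how accurate either level is.

For this pair the rule is off by 2.7 kcal/mol, a miss outside the 1.4 kcal/mol that covers eight pairs in ten; and the chloro member keeps the lower reaction energy from B3LYP-D3(BJ)/def2-SVP to ωB97M-V/def2-TZVP.

How often such an estimate holds was counted on some computed cases of the class; for further cases it may hold less often.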